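The question is which bonds change in the step `CC(C)O[C:8](=[O:10])[CH:5]=[C:4]=[O:2].C[C:6]#[CH:7]>>CC(C)O[c:8]1[o:10][c:6](C)[cH:7][c:4](=[O:2])[cH:5]1`, in what sequence they change, and how high the barrier stands.

The ester carbon C8 carries the isopropoxy group and the carbonyl oxygen O10, and it is bonded to C5. C5 bears one hydrogen and is double-bonded to C4, the central ketene carbon, which is double-bonded to O2. On the alkyne, C6 carries a methyl group and C7 carries a hydrogen. The bonds that form are O10-C6 and C4-C7. The drawn product has a six-membered ring. As drawn, from left to right, this step is a [4+2] cycloaddition of an alpha-oxoketene with an alkyne to a 4H-pyran-4-one.

The forecaster reasoned that two cumulated double bonds and the flanking ester group would make C4 strongly electrophilic. It thought that the terminal carbon C7 would be the more nucleophilic end of the alkyne. The methyl group on C6 should stabilise positive character there once C7 had committed to C4, and O10 should then capture that centre. The forecaster concluded that C4-C7 would form ahead of O10-C6. The single transition state was expected to lie on a path in two stages, the carbon-carbon union and then ring closure at oxygen. The forecaster argued that the reactive ketene carbon and the stabilised ring of the product should ease the barrier, and that the unpolarised alkyne should cost energy as it distorts. It judged that the transition state would sit central on the path, with C4-C7 partly formed and O10-C6 still long.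

Now to the calculation: barriers are counted from the complex of the two partners; unless something else is named they are given in electronic energy, in the gas phase, at B3LYP-D3(BJ)/def2-SVP. Throughout, by bond order is meant the Wiberg bond order in the IAO basis.

Where does the transition state lie on the way? The transition state comes at 34% of the stretch of the path in which the bonds change. The blind forecast that the transition state would be central does not hold: judged by how far the bond changes have come at the transition state, 26% on average (under 40% early, over 60% late), the transition state is early; the per cent of the stretch says where it lies on the way, which is another measure.

Now the height of the saddle point. The calculation gives a barrier of 26.8 kcal/mol in electronic energy above the complex of the two partners at ωB97M-V/def2-TZVP//B3LYP-D3(BJ)/def2-SVP in the gas phase. The path itself has a barrier of 20.0 kcal/mol in electronic energy above the complex of the two partners at B3LYP-D3(BJ)/def2-SVP in the gas phase. The blind forecast of 26.0 kcal/mol for the barrier in electronic energy above the complex of the two partners at B3LYP-D3(BJ)/def2-SVP in the gas phase came out 6.0 kcal/mol too high.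

Do C4-C7 and O10-C6 change together or one after the other? The blind forecast that C4-C7 would change before O10-C6 along the path holds: along the path C4-C7 changes before O10-C6. C4-C7 reaches half of its change at 39% of the stretch of the path in which the bonds change, and O10-C6 reaches half of its change at 66% of that stretch.

How many stages does the path have? The blind forecast that the path would run in two stages does not hold: along the path the bonds change in one stage.

The bonds to watch along the way are O10-C6 and C4-C7: 49% into the stretch of the path in which the bonds change, the electronic energy at B3LYP-D3(BJ)/def2-SVP in the gas phase stands at 16.6 kcal/mol above the complex of the two partners; O10-C6 is 2.20 Å long (bond order 0.27), C4-C7 is 1.72 Å long (0.69). Then, at the same atoms, 96% into that stretch the energy stands at -26.2 kcal/mol; O10-C6 is 1.53 Å long (bond order 0.91), C4-C7 is 1.50 Å long (1.01).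

At 96% of that stretch the path is not yet at its end: the energy there lies 17.1 kcal/mol above the minimum at the product end of the path. The step has a reaction energy of -43.3 kcal/mol in electronic energy between the minima at the two ends of the path at B3LYP-D3(BJ)/def2-SVP in the gas phase.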